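Exam question: for the step `CN(C)[C:5]([O:1][CH2:7][CH:6]=[CH2:4])=[S:9]>>CN(C)[C:5](=[O:1])[S:9][CH2:4][CH:6]=[CH2:7]`, trace the path from the reactant end to the product end, and give the barrier and the place of the transition state.

C5 carries a dimethylamino group and two further atoms: O1 by a single bond and S9 by a double bond. O1 carries a chain of three carbons. C7, a methylene group, is the carbon bonded to O1, C6 stands next to it, and C4, a methylene end, is joined to C6 by a double bond. On the product side C5 still carries the dimethylamino group, but it now has O1 by a double bond and S9 by a single bond, and the chain hangs from S9 through C4. C4 and C7 have traded roles: C4 is now the carbon bonded to a heteroatom, and C7 is the methylene end of the double bond.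

S9-C4 forms and O1-C7 breaks. In the same step, C5-O1 rises to a double bond, S9-C5 drops to a single bond, C7-C6 rises to a double bond and C6-C4 drops to a single bond. Read along the bonds, S9, C5, O1, C7, C6 and C4 make an unbroken chain, so a new bond between its two ends closes a ring of six atoms. At the transition state the calculation has this ring as a chair.

As drawn, from left to right, this step is a concerted [3,3] rearrangement of an O-allylic thiono compound to the S-allylic thiolo compound.

The level is B3LYP-D3(BJ)/def2-SVP in the gas phase and the energies are given in electronic energy, unless something else is named; a barrier is counted from the minimum at the reactant end of the path. Further, by bond order is meant the Wiberg bond order in the IAO basis, by charge the IAO charge.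

The atoms to look at are S9 and C4 on one side, O1 and C7 on the other. At 24% of the stretch of the path in which the bonds change the electronic energy at B3LYP-D3(BJ)/def2-SVP in the gas phase is 25.4 kcal/mol above the minimum at the reactant end of the path, with S9-C4 at 2.64 Å (bond order 0.19), O1-C7 at 1.72 Å (0.63).

Where does the transition state lie? The transition state comes at 35% of the stretch of the path in which the bonds change.

How high is the barrier? The climb comes out as a barrier of 27.4 kcal/mol in electronic energy above the minimum at the reactant end of the path at B3LYP-D3(BJ)/def2-SVP in the gas phase. Beside it stands a barrier of 32.6 kcal/mol in electronic energy above the minimum at the reactant end of the path at ωB97M-V/def2-TZVP//B3LYP-D3(BJ)/def2-SVP in the gas phase.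

How far have the bond changes come at the transition state? Judged by how far the bond changes have come at the transition state, 42% on average (under 40% early, over 60% late), the transition state is central; the per cent of the stretch says where it lies on the way, which is another measure. The path has a single stage.

The bonds to read again are S9-C4 and O1-C7. At 77% of the stretch of the path in which the bonds change the electronic energy at B3LYP-D3(BJ)/def2-SVP in the gas phase is 14.6 kcal/mol above the minimum at the reactant end of the path, with S9-C4 at 2.20 Å (bond order 0.76), O1-C7 at 2.32 Å (0.07). The point at 77% of that stretch is not the path's end: its energy stands 26.7 kcal/mol above the minimum at the product end of the path. The step has a -12.1 kcal/mol reaction energy in electronic energy between the minima at the two ends of the path at B3LYP-D3(BJ)/def2-SVP in the gas phase.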